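`C/[CH:10]=[CH:9]/Br.N#Cc1ccc([C:4](=[O:5])[O:1][OH:2])cc1`

On the alkene, C9 carries a bromine and C10 carries a methyl group, and each of the two carbons holds one hydrogen. On the peracid, the outer oxygen O2 carries H2 and is tied through O1 to the carbonyl carbon C4. That carbon also holds the carbonyl oxygen O5 and a benzene ring that bears a cyano group in the para position. The step as drawn is `C/[CH:10]=[CH:9]/Br.N#Cc1ccc([C:4](=[O:5])[O:1][OH:2])cc1>>C[C@H:10]1[C@H:9](Br)[O:2]1.N#Cc1ccc([C:4]([OH:5])=[O:1])cc1`. The step drawn here, read from left to right, is an epoxidation of an alkene by a peracid (the Prilezhaev reaction). Reading the drawing, C10-O2 and C9-O2 form, H2-O5 forms, and O2-H2 and O2-O1 break.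

The forecaster reasoned that the cyano group would make O2 more electrophilic and so lower the barrier. It thought the bromine on C9 would make the double bond a poorer nucleophile, while the methyl on C10 would donate a little. The barrier was expected to land somewhat above that of a dialkyl alkene with the same peracid. The forecaster pictured both carbon-oxygen bonds forming in a single event while O2-O1 stretched. The path should run as a single concerted stage. H2 was expected to be handed to O5 as a late consequence of the oxygen transfer. C9-O2 should form ahead of that proton transfer. The forecaster reasoned that the exothermic step and the need to stretch the peroxide bond would put the transition state in a central position.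

Now to the calculation itself. For all that follows, the level is B3LYP-D3(BJ)/def2-SVP in the gas phase, the energies are given in electronic energy and a barrier is counted from the complex of the two partners, unless something else is named. By bond order is meant the Wiberg bond order in the IAO basis.

The atoms to watch are O2 and its two carbon partners, C10 and C9, along with H2 and O1. 1% into the stretch of the path in which the bonds change, the electronic energy at B3LYP-D3(BJ)/def2-SVP in the gas phase stands at 8.9 kcal/mol above the complex of the two partners; C10-O2 is 2.36 Å long (bond order 0.05), C9-O2 is 2.55 Å long (0.04), H2-O5 is 1.73 Å long (0.10), O2-H2 is 0.99 Å long (0.75), O2-O1 is 1.48 Å long (0.91).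

Where does the transition state lie? The transition state comes at 37% of the stretch of the path in which the bonds change. The blind forecast that the transition state would be central does not hold: at the transition state the several forming and breaking bonds stand, on average, at 27% of their change in bond order; under 40% counts as early and over 60% as late, so it is early; the per cent of the stretch measures something else, the place on the way.

Next the height of that saddle. The climb comes out as a barrier of 28.1 kcal/mol at ωB97M-V/def2-TZVP//B3LYP-D3(BJ)/def2-SVP in the gas phase, in electronic energy, above the complex of the two partners. Beside it stands a barrier of 18.9 kcal/mol at B3LYP-D3(BJ)/def2-SVP in the gas phase, in electronic energy, above the complex of the two partners. The blind forecast of 16.0 kcal/mol for the barrier in electronic energy above the complex of the two partners at B3LYP-D3(BJ)/def2-SVP in the gas phase proved 2.9 kcal/mol too low.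

Now the bonds to look at are O2-O1 and O2-H2, the two that break. 48% into the stretch of the path in which the bonds change, the electronic energy at B3LYP-D3(BJ)/def2-SVP in the gas phase stands at 17.5 kcal/mol above the complex of the two partners; C10-O2 is 1.85 Å long (bond order 0.49), C9-O2 is 2.12 Å long (0.34), H2-O5 is 1.60 Å long (0.17), O2-H2 is 1.02 Å long (0.69), O2-O1 is 1.94 Å long (0.37). At 48% of that stretch the path is not yet at its end: the energy there lies 74.1 kcal/mol above the minimum at the product end of the path. For the step as a whole, the calculation gives a reaction energy of -56.6 kcal/mol at B3LYP-D3(BJ)/def2-SVP in the gas phase, in electronic energy, between the minima at the two ends of the path.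

Do the bonds change together or one after the other? Along the path C9-O2 lags behind O2-O1, and along the path C10-O2 changes before C9-O2. The two bonds at H2 are next. Along the path H2-O5 and O2-H2 change together. Now the pair C9-O2 and H2-O5. The blind forecast that C9-O2 would change before H2-O5 along the path has the numbers leaning in its favour: they put C9-O2 ahead, though not by enough on every measure for a firm call. As for the overall shape of the path, the forecast that the path would run in one stage holds: the path runs in one stage.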